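How high is the barrier when this nitrone meets this alkyne, and where along the path does the transition state lie?

Good question. Let us take it from the drawings, beginning at the reactant end of the path, where every bond still stands as drawn. The reaction is `C1C[N+:6]([O-:3])=[CH:8]C1.c1ccc(C[C:5]#[CH:9])nc1>>c1ccc(C[C:5]2=[CH:9][C@@H:8]3CCC[N:6]3[O:3]2)nc1`. The step drawn here, read from left to right, is a 1,3-dipolar cycloaddition of a nitrone to an alkyne.

Take the partners one at a time. In `[O-:3][N+:6]1=[CH:8]CCC1` a five-membered ring holds N6, and C8 is its neighbour in that ring through a double bond. N6 carries the positive formal charge, and outside the ring it bears O3, which carries the negative one. The other three ring atoms are methylene carbons. In `[CH:9]#[C:5]Cc1ccccn1` the triple bond joins C9, the terminal carbon with its hydrogen, to C5. C5 is tied to a methylene group, and that group leads on to a pyridine ring.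

Now compare the two sides of the arrow. Two new bonds form: C8-C9 joins the ring carbon to the terminal alkyne carbon, and O3-C5 joins the oxygen to the substituted alkyne carbon. C8-N6 drops to a single bond, and C9-C5 drops to a double bond. In `[CH:9]1=[C:5](Cc2ccccn2)[O:3][N:6]2CCC[C@@H:8]12` the atoms O3, C5, C9, C8 and N6 close a new five-membered ring, fused to the old one through C8 and N6, and the methylene group with its pyridine ring stays on C5.

A word on the terms now. Here the level is B3LYP-D3(BJ)/def2-SVP in the gas phase, energies are told in electronic energy and a barrier is measured from the complex of the two partners, save where something else is named. The bond orders are of Wiberg's kind, in the IAO basis and the charges are IAO charges.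

How high is the barrier between the two ends? The calculation gives a 17.7 kcal/mol barrier in electronic energy above the complex of the two partners at B3LYP-D3(BJ)/def2-SVP in the gas phase, and beside it stands a 20.0 kcal/mol barrier in electronic energy above the complex of the two partners at ωB97M-V/def2-TZVP//B3LYP-D3(BJ)/def2-SVP in the gas phase.

Where does the transition state lie? The transition state comes at 39% of the stretch of the path in which the bonds change.

Measured by bond order, how far along is the transition state? The two forming bonds have made 32% of their change in bond order at the transition state, on average: by that measure (under 40% early, over 60% late) it is early; where it lies on the way, in per cent of the stretch, is another measure.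

The path runs in one stage.

Beyond the transition state, look at the atom pairs C8 and C9, O3 and C5. Once 49% of the stretch of the path in which the bonds change lies behind, the electronic energy at B3LYP-D3(BJ)/def2-SVP in the gas phase has come to 15.8 kcal/mol above the complex of the two partners; C8-C9 measures 2.02 Å (bond order 0.53), O3-C5 measures 2.06 Å (0.41).

Stay with C8-C9 and O3-C5. Once 96% of that stretch lies behind, the energy has come to -27.9 kcal/mol; C8-C9 measures 1.58 Å (bond order 0.97), O3-C5 measures 1.50 Å (0.93).

From the point at 96% of that stretch the energy has 11.1 kcal/mol yet to fall to the minimum at the product end of the path. The step comes out with a reaction energy that comes to -39.0 kcal/mol in electronic energy between the minima at the two ends of the path at B3LYP-D3(BJ)/def2-SVP in the gas phase.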